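`C/[N+:1]([CH2-:5])=[CH:2]/C#N.C[C:8](C#N)=[CH2:7]`

Two carbon-carbon bonds have to be made in this case: C2-C7 forms and C5-C8 forms. No bond is broken outright. The first partner, `C/[N+:1]([CH2-:5])=[CH:2]/C#N`, carries a formal positive charge on N1 and a formal negative charge on the methylene carbon C5; N1 also bears a methyl group, and C2 bears a cyano group. The second partner, `C[C:8](C#N)=[CH2:7]`, is an alkene whose C8 holds a methyl group and a cyano group, while C7 is an unsubstituted methylene end. Joining C2 to C7 and C5 to C8 closes a ring, and the product `C[N:1]1[CH2:5][C@:8](C)(C#N)[CH2:7][C@@H:2]1C#N` is a five-membered ring made up of N1, C5, C8, C7 and C2. As drawn, N1-C2 and C7-C8 each drop to a single bond in the course of this. The arrangement treated is the exo one.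

The drawn structures leave several questions open. How high is the barrier? Where along the path does the transition state lie? How far has each of the two new bonds come at a given point, and does the path run through one stage or through several?

Two conventions are needed before the path is followed. On the electronic side, bond orders are Wiberg bond orders in the IAO basis. On the energetic side, what follows is electronic energy at B3LYP-D3(BJ)/def2-SVP in the gas phase wherever nothing else is named, with each barrier counted from the complex of the two partners.

The things to look at on the reactant side of the summit are the two carbon-carbon distances, C2 to C7 and C5 to C8, and the bond orders that go with them. In the calculation, 25% into the stretch of the path in which the bonds change, the electronic energy at B3LYP-D3(BJ)/def2-SVP in the gas phase stands at 5.0 kcal/mol above the complex of the two partners; C2-C7 is 2.48 Å long (bond order 0.19), C5-C8 is 2.59 Å long (0.14).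

Where does the summit itself stand? According to the computed path, the transition state comes at 39% of the stretch of the path in which the bonds change. In terms of bond change, judged by how far the bond changes have come, the transition state is early. The climb to it comes out as a 6.2 kcal/mol barrier in electronic energy above the complex of the two partners at B3LYP-D3(BJ)/def2-SVP in the gas phase. A single-point energy on the same geometries yields a 7.7 kcal/mol barrier in electronic energy above the complex of the two partners at ωB97M-V/def2-TZVP//B3LYP-D3(BJ)/def2-SVP in the gas phase.

The next matter is the pace of each new bond, for which the calculation offers one marker per bond. For the bond at the cyano-bearing carbon of the first partner, C2-C7 reaches half of its change at 52% of the stretch of the path in which the bonds change. For the bond at the methylene carbon, C5-C8 reaches half of its change at 57% of that stretch. What these two markers show is exactly what they state, and nothing further is read into them in this discussion.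

As to the form of the profile, the path has a single stage.

Beyond the summit the same two distances remain the quantities to watch, now beside an energy counted against the same complex. On the product side, 75% into the stretch of the path in which the bonds change, the electronic energy at B3LYP-D3(BJ)/def2-SVP in the gas phase stands at 11.0 kcal/mol below the complex of the two partners; C2-C7 is 1.88 Å long (bond order 0.78), C5-C8 is 2.01 Å long (0.68).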